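I start at the reactant end of the path, with the open chain. Here is the reaction as drawn: `Cc1ccc(/[C:6](=[N:7]\C)[N:1]=[N+:5]=[N-:3])cc1>>Cc1ccc(-[c:6]2[n:7](C)[n:3][n:5][n:1]2)cc1`. As drawn, from left to right, this step is an azide-tetrazole ring closure. One convention for all I say on bonds: by bond order is meant the Wiberg bond order in the IAO basis.

I read the left side atom by atom. C6 carries a benzene ring with a methyl group at the para position. C6 is double-bonded to N7, and N7 carries a methyl group of its own. C6 also carries the azide chain, which runs N1, N5, N3. N5 has the formal plus charge and N3 has the formal minus charge. N3 is the end of that chain, bonded to N5 alone.

Now the right side. N7 and N3 are bonded there, so a ring closes. I walk around it: C6, N7, N3, N5, N1, then back to C6. That ring has five atoms, one carbon and four nitrogens. The methyl group stays on N7 and the benzene ring stays on C6. The formal charges are gone as drawn.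

So one bond forms, and that is N7-N3. It is the bond I will watch. C6-N1 gains double-bond character. N7-C6 drops to a single bond, and so does N1-N5.

What is open? How high is the climb to the transition state? Where does that transition state lie in the stretch of the path in which the bonds change? How many stages does the path have? How far along that stretch does N7-N3 reach its midpoint?

I fix my terms now. What follows is electronic energy at B3LYP-D3(BJ)/def2-SVP in the gas phase wherever nothing else is named, with each barrier counted from the minimum at the reactant end of the path.

On to the path. The atoms to look at are N7 and N3. 1% into the stretch of the path in which the bonds change, the electronic energy at B3LYP-D3(BJ)/def2-SVP in the gas phase stands at 9.7 kcal/mol above the minimum at the reactant end of the path; N7-N3 is 2.53 Å long (bond order 0.11).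

Next I look for the top of the climb. Where does the transition state lie? The transition state lies at 32% of the stretch of the path in which the bonds change. Judged by how far the bond changes have come, the transition state is early.

How high is that point? The calculation finds a barrier in electronic energy above the minimum at the reactant end of the path at B3LYP-D3(BJ)/def2-SVP in the gas phase that comes to 13.0 kcal/mol, and beside it stands a barrier in electronic energy above the minimum at the reactant end of the path at ωB97M-V/def2-TZVP//B3LYP-D3(BJ)/def2-SVP in the gas phase that comes to 13.7 kcal/mol.

How many stages are there? The path has a single stage.

Now the new bond itself. Where is its midpoint? N7-N3 is half changed at 58% of the stretch of the path in which the bonds change.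

I keep my eye on the same two atoms and move to the far part of the stretch. 95% into the stretch of the path in which the bonds change, the electronic energy at B3LYP-D3(BJ)/def2-SVP in the gas phase stands at 11.3 kcal/mol below the minimum at the reactant end of the path; N7-N3 is 1.46 Å long (bond order 1.10). At 95% of that stretch the path is not yet at its end: the energy there lies 6.9 kcal/mol above the minimum at the product end of the path. The step has a reaction energy in electronic energy between the minima at the two ends of the path at B3LYP-D3(BJ)/def2-SVP in the gas phase that comes to -18.2 kcal/mol.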